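Every bond survives this step, and the drawing we start from is the drawing we end on.

`COc1cccc(F)c1CNc1c[cH:8][c:1](-[c:7]2[cH:2]nc(C)n[c:9]2[CH3:6])[c:4]2n1cn[n:5]2`

We put the pyrimidine ring on the left of the board, attached through C7, and the fused bicycle on the right, attached through C1. Both energies and geometries were taken from a neural network potential, OrbMol v2. We mark the C7-C1 bond as our axle and watch everything else swing around it. The step is a biaryl-type turn through the plane. The benzyl amine arm, with its methoxy and fluoro groups, sits on the carbon opposite C1, and we leave it off our sketch of the turn. C4 is bonded to N5 in the fused ring, and N5 stays on the sketch. Next to the axis, C9 bears a methyl group, C2 bears a hydrogen, C4 belongs to a fused ring and C8 bears a hydrogen. Going through the plane brings C9 past C8 and C2 past C4.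

Working from the drawing alone, the forecaster took the methyl on C9 pressing against H8 in the flat form as the main clash, the case of an ortho-methyl biaryl meeting a lone ortho hydrogen. The opposite flank looked benign, even helpful, with H2, somewhat acidic beside a ring nitrogen, pointing at the lone pair of N5 in a weak attractive contact. The fused ring splayed N5 outward, and the forecaster judged that this left room for the pyrimidine to tilt away from H8 by opening the angles at C1 and C7, relieving much of the methyl strain. Conjugation between the rings seemed to repay a little at planarity, though both rings were electron-poor and that gain stayed small. All this pointed to a barrier below that of a plain ortho-methyl biaryl. At the start the forecaster still saw a clear twist forced by the methyl, held short of perpendicular by the absence of a further bulky ortho group and by the faint pull toward N5.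

With that forecast on the board, we open the calculation and walk the path. How far do the ring planes swing? The angle between the two ring planes goes from about 50° in the form it leaves to 0° in the transition state and to about 45° in the form it reaches. The forecast of 52° for the twist at the start was about 2° too wide. The torsion C9-C7-C1-C4 measures 180° in the transition structure. What happens at the contacts as the rings pass each other? Where C9 passes C8, H6···H8 closes to 1.98 Å in the transition state, and where C2 passes C4, H2···N5 closes to 2.05 Å at the transition state. Does the axle itself respond? The angle C7-C1-C4 passes from 120° through 121° at the saddle to 120°. At the transition state C7-C1 comes to 1.49 Å; it is 1.48 Å in the form it leaves and 1.48 Å in the form it reaches.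

For the energies we keep in view what stands behind them. The potential was fitted to ωB97M-V/def2-TZVPD. Now the ledger. Counting starts at the first minimum, in gas-phase electronic energy, except where stated. We write down a 6.0 kcal/mol barrier in electronic energy and a free energy barrier of 7.1 kcal/mol at 298 K (low modes after Grimme). The path began from one initial conformer. For the barrier in electronic energy the guess stood at 4.5 kcal/mol, 1.5 kcal/mol too low. And where does the walk finish? The end lies at 0.6 kcal/mol in electronic energy against the start, which counts as level, and in free energy at 298 K, end minus start is 0.4 kcal/mol. A final note goes in the margin. A second flat form, C9 beside C4, was left out.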